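What can I read off this step from its drawing alone, before any number comes in?

Start with the groups at the reacting atoms in `CC[CH:1]=[N+:7]=[N-:4].CCN(C)[C:6]#[N:5]>>CCN(C)[C:6]1=[N:5][N:4]=[N:7][C@@H:1]1CC`. As drawn, from left to right, this step is a 1,3-dipolar cycloaddition of a diazo compound to a nitrile.

On the left, the diazo compound `CC[CH:1]=[N+:7]=[N-:4]` has C1 as its carbon end, and C1 carries an ethyl group and one hydrogen. C1 is double-bonded to N7, and N7 is double-bonded to the terminal N4; N7 bears the formal plus charge and N4 the formal minus charge. The nitrile `CCN(C)[C:6]#[N:5]` has C6 triple-bonded to N5, and C6 also carries an amino nitrogen with an ethyl group and a methyl group.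

On the right stands one molecule, `CC[C@H:1]1[N:7]=[N:4][N:5]=[C:6]1N(C)CC`, with no formal charges. Its ring has five atoms, two carbons and three nitrogens, in the order C1, C6, N5, N4, N7. Two bonds form: C1-C6 joins the two carbons, and N4-N5 joins the terminal nitrogen of the diazo unit to the nitrile nitrogen. No connection between atoms is gone on the product side. C1-N7 drops to a single bond. C6-N5 is a triple bond in the nitrile and a double bond in the ring. C1 is a stereocentre as drawn, bearing its hydrogen and ethyl group, and the amino group stands on C6 outside the ring.

The geometries come from B3LYP-D3(BJ)/def2-SVP and stay the same at both levels; all energies are electronic energies in the gas phase; reaction energies are differences between the separate, relaxed molecules of the two sides. This step's reaction energy reads -26.8 kcal/mol at B3LYP-D3(BJ)/def2-SVP and -21.6 kcal/mol at B3LYP-D3(BJ)/def2-TZVP: the reaction energy shifts by +5.2 kcal/mol. Over 63 counted steps of this class, the same change of level shifts the reaction energy by +4.6 kcal/mol in the median, by +3.6 kcal/mol to +6.5 kcal/mol in eight of ten; this step is among those counted and lies inside that span. As to a further step of the class, add 4.6 kcal/mol to the value at B3LYP-D3(BJ)/def2-SVP, and the result estimates that step's reaction energy at B3LYP-D3(BJ)/def2-TZVP, with a margin of 1.9 kcal/mol, that span's farthest reach from its median; the margin is on the shift between the two levels alone, not on how accurate either level is. On this step: -26.8 kcal/mol plus 4.6 kcal/mol gives -22.2 kcal/mol, against -21.6 kcal/mol at B3LYP-D3(BJ)/def2-TZVP; the two values lie 0.6 kcal/mol apart, inside the margin. On the same geometries the more reliable ωB97M-V/def2-TZVP gives this step a reaction energy of -29.4 kcal/mol.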